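`o1[cH:4][cH:8][cH:2][cH:5]1.CC(=O)[C:7](C)=[CH2:9]`

Look at the ring of atoms in which the bonds change: C4, C8, C2, C5, C7 and C9. At the saddle point these reacting atoms form a ring of six, in the exo shape, with the acetyl carbonyl group s-cis to the reacting C7-C9 double bond. Where do these atoms come from? Four of them, C4, C8, C2 and C5, are the carbons of the furan `c1ccoc1`. C7 and C9 are the two alkene carbons of the enone `[CH2:9]=[C:7](C)C(C)=O`, where C7 carries a methyl group and the acetyl group and C9 is the methylene end.

Now read the whole step, `o1[cH:4][cH:8][cH:2][cH:5]1.CC(=O)[C:7](C)=[CH2:9]>>CC(=O)[C@@:7]1(C)[C@H:5]2O[C@H:4]([CH:8]=[CH:2]2)[CH2:9]1`. C4-C9 forms and C5-C7 forms. C8-C2 rises to a double bond. C4-C8 drops to a single bond, C2-C5 drops to a single bond, and C9-C7 drops to a single bond. The product `CC(=O)[C@:7]1(C)[CH2:9][C@H:4]2[CH:8]=[CH:2][C@@H:5]1O2` keeps the furan oxygen as a bridge between C4 and C5.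

The saddle point and the minima on both sides were optimised at B3LYP-D3(BJ)/def2-SVP in the gas phase; every other level you meet below is a single point on those geometries. Before any energy, you need the convention: energies are given in electronic energy at B3LYP-D3(BJ)/def2-SVP in the gas phase, unless something else is named, and a barrier is counted from the separated molecules.

How high is the barrier at the level of the geometries? The climb comes out as a barrier in electronic energy above the separated molecules at B3LYP-D3(BJ)/def2-SVP in the gas phase that comes to 17.5 kcal/mol. What do you get for the same functional name with the dispersion term left out? One such single point yields a barrier in electronic energy above the separated molecules at B3LYP/6-31G(d)//B3LYP-D3(BJ)/def2-SVP in the gas phase that comes to 25.8 kcal/mol. With the other basis set the result is a barrier in electronic energy above the separated molecules at B3LYP/def2-SVP//B3LYP-D3(BJ)/def2-SVP in the gas phase that comes to 26.7 kcal/mol. And the last level in the series? There you find a barrier in electronic energy above the separated molecules at PBE0-D3(BJ)/def2-TZVP//B3LYP-D3(BJ)/def2-SVP in the gas phase that comes to 16.7 kcal/mol.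

Next, the reaction energies, in the same order. The level of the geometries has a reaction energy of -5.8 kcal/mol in electronic energy between the separate, relaxed molecules of the two sides at B3LYP-D3(BJ)/def2-SVP in the gas phase. Then comes a reaction energy of 1.6 kcal/mol in electronic energy between the separate, relaxed molecules of the two sides at B3LYP/6-31G(d)//B3LYP-D3(BJ)/def2-SVP in the gas phase. After it stands a reaction energy of 3.4 kcal/mol in electronic energy between the separate, relaxed molecules of the two sides at B3LYP/def2-SVP//B3LYP-D3(BJ)/def2-SVP in the gas phase. The series closes with a reaction energy of -10.7 kcal/mol in electronic energy between the separate, relaxed molecules of the two sides at PBE0-D3(BJ)/def2-TZVP//B3LYP-D3(BJ)/def2-SVP in the gas phase.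

Which way, and by how much, does each level differ in the barrier from the level of the geometries? Set against B3LYP-D3(BJ)/def2-SVP, B3LYP/6-31G(d)//B3LYP-D3(BJ)/def2-SVP raises the barrier, counted from the separated molecules, by 8.3 kcal/mol, both in electronic energy in the gas phase. What is the share of the dispersion term itself? In the calculation, at B3LYP-D3(BJ)/def2-SVP, in electronic energy, the D3(BJ) dispersion term lowers the barrier, counted from the separated molecules, by 9.2 kcal/mol. That leaves one level to set beside the geometry's own: set against B3LYP-D3(BJ)/def2-SVP, PBE0-D3(BJ)/def2-TZVP//B3LYP-D3(BJ)/def2-SVP moves the barrier, counted from the separated molecules, by 0.8 kcal/mol, which counts as about the same, both in electronic energy in the gas phase.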